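In `c1ccc(/[CH:3]=[CH:9]\[CH2:6][N:4]=[N+:5]=[N-:1])nc1>>c1ccc([C@@H:3]([N:1]=[N+:5]=[N-:4])[CH:9]=[CH2:6])nc1`, the bond to make is N1-C3 and the bond to break is N4-C6. As drawn, from left to right, this step is a [3,3]-sigmatropic shift of an allylic azide (Winstein rearrangement). The reactant, `[N-:1]=[N+:5]=[N:4][CH2:6]/[CH:9]=[CH:3]\c1ccccn1`, is a three-carbon chain with a pyridine ring at one end and an azide at the other. C3 carries one hydrogen and the ring, joined through the ring carbon next to the ring nitrogen. C3 is double-bonded to C9, which carries one hydrogen, and this double bond is drawn cis: the ring on C3 and the methylene carbon C6 stand on the same side. C6 holds the azide through N4. The azide runs N4, N5, N1, with the formal plus charge on N5 and the formal minus charge on the end atom N1. In the product, `[CH2:6]=[CH:9][C@H:3]([N:1]=[N+:5]=[N-:4])c1ccccn1`, C3-C9 drops to a single bond and C6-C9 rises to a double bond, giving a terminal vinyl group. C3 now bears hydrogen, the ring, that vinyl group and the azide, attached through N1, and N4 is the new end atom with the formal minus charge. Electronic energies in the gas phase, barriers from the reactant at its lowest located minimum; both levels on geometries from B3LYP-D3(BJ)/def2-SVP. This step's barrier reads 26.5 kcal/mol at B3LYP-D3(BJ)/def2-SVP and 24.0 kcal/mol at B3LYP-D3(BJ)/def2-TZVP, a move by -2.5 kcal/mol. In its class, 71 steps computed alike, the same change comes to -2.2 kcal/mol in the median and to between -2.6 kcal/mol and -1.6 kcal/mol in eight of ten: this step lies inside that span. Take the barrier at B3LYP-D3(BJ)/def2-SVP of a next step computed alike and add the median of its class; the barrier at B3LYP-D3(BJ)/def2-TZVP should lie within 0.6 kcal/mol of that: it held in eight of ten or more of these steps. This step's own barriers, 26.5 kcal/mol at B3LYP-D3(BJ)/def2-SVP and 24.0 kcal/mol at B3LYP-D3(BJ)/def2-TZVP, differ by 2.5 kcal/mol; the class's median added gives a sum of 24.3 kcal/mol, 0.3 kcal/mol away: within the allowance. The 71 steps counted do not include this step.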